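`O[C:6](O)=[O:1].C[C:4](C)=[NH:8]`

Let us draw the ring on the board: four atoms, C4, N8, C6 and O1, and every bond that changes lies between two of them. The two molecules are `O[C:6](O)=[O:1]`, carbonic acid, and `C[C:4](C)=[NH:8]`, the imine of acetone. In the acid, C6 carries two hydroxyl groups and a double bond to O1. In the imine, C4 carries two methyl groups and a double bond to N8, which still holds its hydrogen. The product is `C[C:4]1(C)[O:1][C:6](O)(O)[NH:8]1`, a saturated ring of four atoms in which nitrogen and oxygen each bridge the two carbons.

What has to happen can be read from the drawing. N8-C6 forms, and C4-O1 forms. C6-O1 drops to a single bond, and C4-N8 drops to a single bond. Two new bonds close the ring and two double bonds are given up, and the substituents stay where they are: the two hydroxyl groups on C6, the two methyl groups on C4, the hydrogen on N8.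

So we have our questions. Do the two new bonds change together or one after the other? Where on the path does the transition state lie? How high is the barrier?

We need two conventions. On the bonds, charges are IAO charges and bond orders are Wiberg bond orders in the IAO basis. On the energies, what follows is electronic energy at B3LYP-D3(BJ)/def2-SVP in the gas phase wherever nothing else is named, with each barrier counted from the complex of the two partners.

Now we walk the path from the reactant end, and we keep our eyes on the two gaps across the ring, nitrogen to carbon on one side and carbon to oxygen on the other. The calculation gives a point close to the start of the stretch: 3% into the stretch of the path in which the bonds change, the electronic energy at B3LYP-D3(BJ)/def2-SVP in the gas phase stands at 27.5 kcal/mol above the complex of the two partners; N8-C6 is 2.16 Å long (bond order 0.11), C4-O1 is 2.51 Å long (0.01).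

Next we go to the top. Where is it? The calculation places it for us: the transition state lies at 55% of the stretch of the path in which the bonds change. As for its height, the calculation gives a barrier of 59.9 kcal/mol in electronic energy above the complex of the two partners at B3LYP-D3(BJ)/def2-SVP in the gas phase. With the second functional on the same geometry, the calculation gives a barrier of 56.2 kcal/mol in electronic energy above the complex of the two partners at ωB97M-V/def2-TZVP//B3LYP-D3(BJ)/def2-SVP in the gas phase.

Then we look at the product end, again at the same two contacts, which are now the ring bonds of the drawing. There the calculation gives a point close to the end of the stretch: 99% into the stretch of the path in which the bonds change, the electronic energy at B3LYP-D3(BJ)/def2-SVP in the gas phase stands at 39.7 kcal/mol above the complex of the two partners; N8-C6 is 1.47 Å long (bond order 0.93), C4-O1 is 1.56 Å long (0.83).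

That leaves the question of sequence, which of the two ring closures comes along the path ahead of the other. The calculation gives a clear reply: along the path C4-O1 lags behind N8-C6.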